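Which groups sit on the reacting atoms, and what links them? The step as drawn is `COC(OC)[C@@H:4]([C:9](C)=[O:6])[SiH:7](C)C>>COC(OC)/[CH:4]=[C:9](/C)[O:6][SiH:7](C)C`. As drawn, from left to right, this step is a 1,3-shift of a silyl group from carbon to oxygen.

What does C4 carry in the reactant? It carries four different groups: a hydrogen, a dimethoxymethyl group, the carbonyl carbon C9 and the silicon Si7. C4 is therefore a stereocentre as drawn. The two methoxy groups stand on the carbon next to C4, and no bond of that carbon appears among those that change.

What sits at the other reacting atoms? C9 bears a methyl group and is doubly bonded to O6, so the reactant is a methyl ketone with silicon on its alpha carbon. O6 has C9 as its one neighbour. Si7 bears a hydrogen and two methyl groups, and it keeps all three in the product. The four reacting atoms form an open chain as drawn, running from Si7 through C4 and C9 to O6.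

Which bonds change? Four bonds are involved. Si7-C4 breaks and Si7-O6 forms, so one bond is lost and one is new. C4-C9 rises to a double bond, and C9-O6 drops to a single bond.

What is new in the product? It is a silyl enol ether with a silicon-oxygen bond and a carbon-carbon double bond. C4 now bears its hydrogen, the dimethoxymethyl group and C9 alone, and it is no longer a stereocentre. O6 bears C9 and Si7. As drawn, the dimethoxymethyl group and the methyl group on C9 stand trans across the double bond.

Counted from the reactant at its lowest located minimum: electronic energies, gas phase, geometries from B3LYP-D3(BJ)/def2-SVP throughout. This step's barrier is 35.7 kcal/mol at B3LYP/def2-SVP and 34.7 kcal/mol at B3LYP-D3(BJ)/def2-SVP: it moves by -1.0 kcal/mol. That move has a median of +1.0 kcal/mol in its class (83 steps computed alike) and runs from +0.1 kcal/mol to +1.7 kcal/mol in eight of ten: this step lies under the lower end of that span. A next step of this class computed alike: its barrier at B3LYP/def2-SVP plus the class's median, give or take 0.9 kcal/mol, is what to expect at B3LYP-D3(BJ)/def2-SVP: it held in eight of ten or more of these steps. For this step the sum did not come within the allowance: 36.7 kcal/mol, 2.0 kcal/mol from its barrier at B3LYP-D3(BJ)/def2-SVP; without the median added the miss is 1.0 kcal/mol; this step is itself among the 83 steps counted.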